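Start with what the forecaster could see, and what it could not. It had the two drawn structures, the list of bonds that change, the method and the medium. It had no energy, no length and no bond order from the calculation. You are in the same position for the next few minutes, so look at the drawing with me.

The reactant is `CC[C@H:4]([C:5](C)=[O:3])[Si:6](C)(C)C` and the product is `CC/[CH:4]=[C:5](\C)[O:3][Si:6](C)(C)C`. Where does silicon sit at the start? Si6 is bonded to C4, and C4 is the neighbour of the carbonyl carbon C5, which carries O3. Where does it sit at the end? On O3. Reading the two drawings against each other, Si6-O3 forms and Si6-C4 breaks. In the same step C4-C5 rises to a double bond, and C5-O3 drops to a single bond. Nothing leaves the molecule and nothing joins it.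

Now the forecast. The forecaster pictured Si6 letting go of C4 while it takes hold of O3, with silicon bound to both atoms on the way. It reasoned that silicon accepts an extra neighbour willingly, and that trading carbon for oxygen on silicon should pay off in energy. The forecaster thought that the tight arrangement of Si6, C4, C5 and O3 would nevertheless keep the climb costly. For the geometry, it expected the bond to carbon to be stretched beyond its usual length, and it expected the new bond to oxygen to be still long. The forecaster judged that the two partial bonds would be about equally developed, so its guess for the transition state was central.

What does the calculation say about the geometry? Begin with the bond that is made. In the optimised saddle point you find Si6-O3 measuring 1.98 Å at the transition state, and for reference the finished bond has Si6-O3 measuring 1.69 Å at the product end of the path. On that distance, the blind forecast of 2.05 Å for Si6-O3 at the transition state was 0.07 Å too long, which counts as a hit.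

Turn to the bond that is given up. It sets out with Si6-C4 measuring 1.93 Å at the reactant end of the path, and the saddle point has Si6-C4 measuring 2.28 Å at the transition state. The forecast of 2.25 Å for Si6-C4 was 0.03 Å too short, which counts as a hit.

Lengths tell you where the atoms are; how far has the bonding itself come? A word on definitions before you read on: the charges are IAO charges and the bond orders are of Wiberg's kind, in the IAO basis, at B3LYP-D3(BJ)/def2-SVP. By that count, Si6-O3 has made 52% of its change in bond order at the transition state, and Si6-C4 has made 56% of its change in bond order. The carbon and oxygen skeleton takes part as well, with a bond order of 1.38 for C4-C5 and a bond order of 1.35 for C5-O3. The computed path also yields a synchronicity of 0.96 at the transition state. As for the place of the saddle point along the way, the blind forecast that the transition state would be central holds: this is a central transition state.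

That leaves the energy. You need the convention once: energies are given in electronic energy at ωB97M-V/def2-TZVP//B3LYP-D3(BJ)/def2-SVP in the gas phase, unless something else is named, and a barrier is counted from the reactant at its lowest located minimum. Across the whole step the calculation gives a reaction energy of -9.3 kcal/mol in electronic energy between the separate, relaxed molecules of the two sides at ωB97M-V/def2-TZVP//B3LYP-D3(BJ)/def2-SVP in the gas phase. How high is the climb? The shift of Si6 has to pass a 29.6 kcal/mol barrier in electronic energy above the reactant at its lowest located minimum at ωB97M-V/def2-TZVP//B3LYP-D3(BJ)/def2-SVP in the gas phase. Set against this number, the blind forecast of 31.0 kcal/mol for the barrier in electronic energy above the reactant at its lowest located minimum at ωB97M-V/def2-TZVP//B3LYP-D3(BJ)/def2-SVP in the gas phase was 1.4 kcal/mol too high, which counts as a hit.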